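How high is the barrier of this step, and how much does the number depend on the level of theory?

Let us begin with the drawing: `C[S:7]C(F)(F)F.Fc1ccc([C:5](=[O:9])[O:2][OH:4])cc1>>C[S@:7](C(F)(F)F)=[O:4].Fc1ccc([C:5]([OH:9])=[O:2])cc1`. On the left, S7 carries a methyl group and a trifluoromethyl group. Its partner ends in a peroxy unit: O4 bears H4 and is bound to O2, O2 is bound to C5, and C5 holds O9 by a double bond and also carries the ring with the fluorine. The step drawn here, read from left to right, is an oxidation of a sulfide or thiophene at sulfur by a peracid.

Now go through the two sides atom by atom. S7-O4 forms and O4-O2 breaks, so the outer oxygen of the peroxy unit ends up on sulfur. H4 changes its place too: O4-H4 breaks and H4-O9 forms. Around C5, O2-C5 gains double-bond character and C5-O9 drops to a single bond. On the right, then, sulfur bears O4 beside its two original groups, and the other product is a carboxylic acid with the former H4 on O9.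

The saddle point and the minima on both sides were optimised at B3LYP-D3(BJ)/def2-SVP in the gas phase. Every other level is a single point on those geometries. A single point means that the atoms stay where that optimisation put them, and only the energy is worked out anew.

That leaves some questions open. How high is the barrier at the geometry's own level? What happens to it when only the basis set changes? And what happens at the two levels that have a different functional as well? For everything that comes next, energies are given in electronic energy at B3LYP-D3(BJ)/def2-SVP in the gas phase, unless something else is named, and a barrier is counted from the separated molecules.

Start with the change of basis set alone: going from B3LYP-D3(BJ)/def2-SVP to B3LYP-D3(BJ)/def2-TZVP//B3LYP-D3(BJ)/def2-SVP, in electronic energy in the gas phase, moves the barrier, counted from the separated molecules, by 0.4 kcal/mol, which counts as about the same. Next comes a change of functional and basis set: going from B3LYP-D3(BJ)/def2-SVP to M06-2X/6-31G(d)//B3LYP-D3(BJ)/def2-SVP, in electronic energy in the gas phase, raises the barrier, counted from the separated molecules, by 13.0 kcal/mol. The third of these levels is another pairing of functional and basis set: going from B3LYP-D3(BJ)/def2-SVP to ωB97X-D/6-311+G(d,p)//B3LYP-D3(BJ)/def2-SVP, in electronic energy in the gas phase, raises the barrier, counted from the separated molecules, by 8.6 kcal/mol.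

With the shifts in hand, we can turn to the barriers themselves, keeping the same order of levels and putting the geometry's own level at the head. The barrier in electronic energy above the separated molecules in the gas phase, always with the saddle point and the minima on both sides as optimised at B3LYP-D3(BJ)/def2-SVP, comes to 11.9 kcal/mol at B3LYP-D3(BJ)/def2-SVP, 11.5 kcal/mol at B3LYP-D3(BJ)/def2-TZVP, 24.9 kcal/mol at M06-2X/6-31G(d) and 20.5 kcal/mol at ωB97X-D/6-311+G(d,p).

Now the reaction energies, in that same order. What lies between the two sides of the step? The step has a -24.3 kcal/mol reaction energy in electronic energy between the separate, relaxed molecules of the two sides at B3LYP-D3(BJ)/def2-SVP in the gas phase. Next comes a -39.4 kcal/mol reaction energy in electronic energy between the separate, relaxed molecules of the two sides at B3LYP-D3(BJ)/def2-TZVP//B3LYP-D3(BJ)/def2-SVP in the gas phase. The third value is a -25.0 kcal/mol reaction energy in electronic energy between the separate, relaxed molecules of the two sides at M06-2X/6-31G(d)//B3LYP-D3(BJ)/def2-SVP in the gas phase. The series closes with a -28.2 kcal/mol reaction energy in electronic energy between the separate, relaxed molecules of the two sides at ωB97X-D/6-311+G(d,p)//B3LYP-D3(BJ)/def2-SVP in the gas phase. Outside that comparison, ωB97M-V/def2-TZVP, which benchmarks usually find more accurate, gives this step a reaction energy of -38.3 kcal/mol on the same geometries. ωB97M-V/def2-TZVP also gives this step a barrier of 21.6 kcal/mol, though it may overshoot there.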